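`N/[C:8](O)=[C:3](\N)C[C:5](=O)[NH2:2]`

Which bonds have to be made and broken, C5-C3, C8-N2 and C5-N2, in this reaction: `N/[C:8](O)=[C:3](\N)C[C:5](=O)[NH2:2]>>N[C:8](O)([C:3]1(N)C[C:5]1=O)[NH2:2]`? A carbon-carbon bond forms, a carbon-nitrogen bond forms, a carbon-nitrogen bond breaks and a carbon-carbon double bond becomes a single bond: this pattern the step shares with the other members of its class, steps that start from one molecule, all from two public data sets, all recomputed alike. Membership goes by the changing bonds and by which of them share an atom, not by what else the molecule bears; the largest member has 10 non-hydrogen atoms. What are you starting from? You have an open chain with an amide at one end: C5 carries the carbonyl oxygen and the amide nitrogen N2, which has two hydrogens. A methylene group links C5 to C3, and C3 is doubly bonded to C8. Now look at the two ends of that double bond. C3 bears an amino group, while C8 bears an amino group and a hydroxyl group. Where does N2 go? C5-N2 breaks and C8-N2 forms, so this nitrogen moves from the carbonyl carbon to C8. And what takes its place on C5? C5-C3 forms, and C8-C3 drops to a single bond. At the saddle point, the reacting atoms C5, C3, C8 and N2 form a ring of four atoms. What do you find in the product? There is a new ring of three carbons, made up of C3, C5 and the methylene carbon, and C5 is now a ring ketone carbon. C3 bears its amino group and C8, and C8 now carries two amino groups and a hydroxyl group. Geometries from B3LYP-D3(BJ)/def2-SVP; on them electronic energies in the gas phase, barriers from the minimum at the reactant end of the path. Between B3LYP/def2-SVP and B3LYP-D3(BJ)/def2-SVP this step's barrier moves by -0.8 kcal/mol: from 65.6 kcal/mol to 64.8 kcal/mol. Among the 182 steps of its class computed alike the median move is -0.7 kcal/mol; between -1.8 kcal/mol and +0.2 kcal/mol lie eight of ten: this step lies inside that span. Here the allowance outweighs the class's median move, -0.7 kcal/mol; the barrier at B3LYP-D3(BJ)/def2-SVP of a next step computed alike is estimated by its barrier at B3LYP/def2-SVP with the class's median added, give or take 1.1 kcal/mol: the sum lay that near in eight of ten or more of the steps counted. With nothing added this step's barriers at B3LYP/def2-SVP and at B3LYP-D3(BJ)/def2-SVP lie 0.8 kcal/mol apart; with the median added the sum reads 64.9 kcal/mol and misses by 0.1 kcal/mol: within the allowance. This step is one of the 182 steps counted.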